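`Cl[C:6]1=[C:7](Cl)[C:3](=[O:2])[C:10](=[O:8])[O:9]1`

Look at what stands on the reacting atoms before anything moves. Two chlorine atoms sit on the ring, one on C6 and one on C7. The other two ring carbons each carry a carbonyl oxygen, O2 on C3 and O8 on C10. Here is the step as drawn: `Cl[C:6]1=[C:7](Cl)[C:3](=[O:2])[C:10](=[O:8])[O:9]1>>[O+:8]#[C-:10].Cl[C:6](=[O:9])[C:7](Cl)=[C:3]=[O:2]`. As drawn, from left to right, this step is a loss of carbon monoxide from a furan-2,3-dione to an alpha-oxoketene.

What is the starting molecule? It is a ring of five atoms: C3, C7, C6, O9 and C10, with O9 as the one ring oxygen. C6 and C7 are joined by a double bond, and each of them carries its chlorine. C3 is a ketone carbon, bonded to C7 on one side and to C10 on the other. C10 is the carbonyl carbon of a ring ester: it holds O8 by a double bond and has a single bond to O9, and O9 is in turn bonded to C6. That gives C6 two heteroatoms, its chlorine and the ring oxygen, and it puts the two carbonyl carbons, C3 and C10, right next to each other.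

Which bonds have to go? Compare the two sides atom by atom. C10 and O8 stand alone on the right as carbon monoxide, so C10 must part from both of its ring neighbours. O9-C10 breaks and C10-C3 breaks. Those are the two bonds lost in this step, and no new bond forms between atoms that were unbonded. C10-O8 goes from the double bond drawn in the ring to the triple bond drawn in carbon monoxide, with a formal negative charge on C10 and a formal positive charge on O8.

And what becomes of the atoms that remain? They now form an open chain running O9, C6, C7, C3, O2. O9-C6 rises to a double bond, and O9 ends as the carbonyl oxygen on C6. C6 keeps its chlorine, and that end of the chain is now an acid chloride group. C7-C6 drops to a single bond. C3-C7 rises to a double bond. C3 stands between C7 and O2 as the middle carbon of the ketene, drawn with a double bond to each. C7 carries its chlorine and the acid chloride group.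

Energies are electronic, at B3LYP-D3(BJ)/def2-SVP in the gas phase, counted from the minimum at the reactant end of the path; how far a bond has come means the share made of its change in Wiberg bond order between the path's two ends. 21.6 kcal/mol is the barrier, +10.7 kcal/mol the reaction energy. At the saddle point O9-C10 measures 2.20 Å (bond order 0.16) and C10-C3 measures 1.99 Å (bond order 0.41). The 158 steps of its class, computed alike, have a median of 69% for how far the two breaking bonds have come at the saddle point, and eight of ten lie between 65% and 74%; here it is 68% on the mean: this step lies inside that span. Cut in two at their median reaction energy, +18.8 kcal/mol, these steps part so: the less uphill half has its saddle points at a median of 67%, the other half at 72%: in this class the bonds have come less far at the saddle points of the less uphill steps; this step is of the less uphill half. Three classes, computed alike and ordered by their median reaction energies, each with that median and, behind it, the median of how far the bonds have come at its saddle points: a 1,3-dipolar cycloaddition of a nitrile oxide to an alkene, 1,461 steps: -34.6 kcal/mol, 26%; a loss of carbon dioxide from a beta-lactone ([2+2] cycloreversion to an alkene), 142 steps: -14.7 kcal/mol, 59%; this step's class, 158 steps: +18.8 kcal/mol, 69%. In 78 of every 100 steps of this step's class the bond that stands in O9-C10's place is further along at the saddle point than the one in C10-C3's, in 0 the other way round; in 22 the two are level or no call can be made; in this step O9-C10 is the further along. On a next step of this step's class allow for 5 points to either side of the class's median: eight of ten or more of its steps lie within that; less far the less uphill that next step is. At the more reliable ωB97M-V/def2-TZVP the median reaction energy for the 1,3-dipolar cycloaddition of a nitrile oxide to an alkene would be about -45 kcal/mol in place of -34.6 kcal/mol.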